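`[Cl:5][C:9][Cl:3].CC(C)(c1cccc(C(F)(F)F)c1)[C:6]#[CH:4]`

The bonds to be made are C9-C4 and C9-C6, and no bond is drawn as broken in the reaction: `[Cl:5][C:9][Cl:3].CC(C)(c1cccc(C(F)(F)F)c1)[C:6]#[CH:4]>>CC(C)(c1cccc(C(F)(F)F)c1)[C:6]1=[CH:4][C@@:9]1([Cl:5])[Cl:3]`. As drawn, from left to right, this step is an addition of a singlet carbene to an alkyne (a cyclopropene forms). On the left side stand two separate molecules. One of them, `[Cl:5][C:9][Cl:3]`, is a single carbon, C9, bonded to two chlorine atoms, Cl5 and Cl3, and to no other atom; it carries no formal charge. The other, `[CH:4]#[C:6]C(C)(C)c1cccc(C(F)(F)F)c1`, is a terminal alkyne whose triple bond joins C4 to C6. C4 stands at the end of the chain and carries one hydrogen. C6 carries a carbon that bears two methyl groups and a benzene ring, and that ring has a trifluoromethyl group in the meta position to the point of attachment. The two ends of the triple bond are thus unlike as drawn. On the right side stands one molecule, `CC(C)([C:6]1=[CH:4][C:9]1([Cl:5])[Cl:3])c1cccc(C(F)(F)F)c1`, and it holds every atom of the two molecules on the left. Its ring has three atoms, all of them carbon. C9 is now bonded to C4 and to C6 as well as to its two chlorine atoms, which gives it four bonds and no hydrogen. C4-C6, drawn triple on the left, is drawn double on the right. Only the level of the energy changes: the geometries are those of B3LYP-D3(BJ)/def2-SVP; the comparison is of electronic energies in the gas phase; each reaction energy is taken between the separate, relaxed molecules of the two sides. At B3LYP/def2-SVP this step's reaction energy is -66.3 kcal/mol; at B3LYP-D3(BJ)/def2-SVP it is -74.1 kcal/mol; the shift is -7.8 kcal/mol. For this class (239 counted steps), the shift has a median of -4.7 kcal/mol, eight of ten from -7.8 kcal/mol to -3.3 kcal/mol; this step is among those counted and lies at the lower end of that span. On a further step of the class, the estimate of the reaction energy at B3LYP-D3(BJ)/def2-SVP is the value at B3LYP/def2-SVP less 4.7 kcal/mol, allowing 3.1 kcal/mol (how far the span above reaches from its median); what the margin covers is the shift's spread among the counted steps, not the error of either level. Worked on this step, -66.3 kcal/mol less 4.7 kcal/mol makes -71.0 kcal/mol, against -74.1 kcal/mol at B3LYP-D3(BJ)/def2-SVP, 3.1 kcal/mol away, inside the margin. This step's reaction energy is better taken from ωB97M-V/def2-TZVP, which on the same geometries gives -68.0 kcal/mol.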